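Student: When somebody quotes the barrier of this cycloaddition, which number do they mean?

Tutor: Start with the two molecules as drawn, `C=C[C:2](C(=O)OC)=[N+:6]=[N-:4]` and `FC(F)(F)[C:8]#[CH:5]`. C2 carries a vinyl group, a methyl ester group and the diazo unit, whose end atom is N4. In the alkyne, C8 bears the trifluoromethyl group and C5 bears a hydrogen. Two bonds form, C2-C8 and N4-C5, and the product `C=C[C@@:2]1(C(=O)OC)[N:6]=[N:4][CH:5]=[C:8]1C(F)(F)F` holds a ring of five atoms in which C2 has four single bonds.

From the structures alone, the forecaster reasoned that ester and vinyl group stabilise the diazo unit and should make it a weaker nucleophile. The forecaster thought that the trifluoromethyl group pulls the empty alkyne orbital down, so that the filled orbital of the diazo unit would meet it readily. It reasoned that the small alkyne and the s-trans shape would keep the saddle point unencumbered. For the reaction energy, the forecaster argued that trading two pi bonds for two sigma bonds and discharging the diazo unit should release much energy, and it expected some of this to be offset by conjugation lost at C2.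

Now a convention is needed: energies are given in electronic energy at ωB97M-V/def2-TZVP//B3LYP-D3(BJ)/def2-SVP in the gas phase, unless something else is named, and a barrier is counted from the separated molecules. On that footing the saddle point has a barrier in electronic energy above the separated molecules at ωB97M-V/def2-TZVP//B3LYP-D3(BJ)/def2-SVP in the gas phase that comes to 16.8 kcal/mol. About this height, the blind forecast of 17.0 kcal/mol for the barrier in electronic energy above the separated molecules at ωB97M-V/def2-TZVP//B3LYP-D3(BJ)/def2-SVP in the gas phase lies 0.2 kcal/mol over the calculated value and counts as a hit. The product side shows a reaction energy in electronic energy between the separate, relaxed molecules of the two sides at ωB97M-V/def2-TZVP//B3LYP-D3(BJ)/def2-SVP in the gas phase that comes to -46.5 kcal/mol. The blind forecast of -38.0 kcal/mol for the reaction energy in electronic energy between the separate, relaxed molecules of the two sides at ωB97M-V/def2-TZVP//B3LYP-D3(BJ)/def2-SVP in the gas phase lies 8.5 kcal/mol over the calculated value.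

The starting point of the count is the next thing to vary. The two partners can form a complex, and from it the same saddle point has a barrier in electronic energy above the complex of the two partners at ωB97M-V/def2-TZVP//B3LYP-D3(BJ)/def2-SVP in the gas phase that comes to 20.9 kcal/mol. With the geometry's own method, counted from the complex of the two partners the barrier in electronic energy at B3LYP-D3(BJ)/def2-SVP in the gas phase is 6.6 kcal/mol higher than counted from the separated molecules. One caution: in a basis of this size each partner borrows the other's basis functions once the two are close, which lowers the complex and the transition state by a few kcal/mol against the separated molecules (basis-set superposition).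

Then comes the method applied to fixed geometries: keeping the structures of the saddle point and of the minima on both sides as B3LYP-D3(BJ)/def2-SVP gave them, the barrier in electronic energy above the separated molecules in the gas phase is 11.7 kcal/mol at B3LYP-D3(BJ)/def2-SVP, 18.7 kcal/mol at B3LYP/6-31G(d), 13.9 kcal/mol at M06-2X/6-31G(d), 17.8 kcal/mol at ωB97X-D/6-311+G(d,p) and 16.8 kcal/mol at ωB97M-V/def2-TZVP. Taken one by one, set against B3LYP-D3(BJ)/def2-SVP, B3LYP/6-31G(d)//B3LYP-D3(BJ)/def2-SVP raises the barrier, counted from the separated molecules, by 7.0 kcal/mol, both in electronic energy in the gas phase. Next, set against B3LYP-D3(BJ)/def2-SVP, M06-2X/6-31G(d)//B3LYP-D3(BJ)/def2-SVP raises the barrier, counted from the separated molecules, by 2.2 kcal/mol, both in electronic energy in the gas phase. Finally, set against B3LYP-D3(BJ)/def2-SVP, ωB97X-D/6-311+G(d,p)//B3LYP-D3(BJ)/def2-SVP raises the barrier, counted from the separated molecules, by 6.2 kcal/mol, both in electronic energy in the gas phase.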